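The drawing `CC(=O)[N-:2][N+:5](C)=[CH2:6].C1CC1[CH:9]=[CH2:3]>>CC(=O)[N:2]1[N:5](C)[CH2:6][C@@H:9](C2CC2)[CH2:3]1` carries an acetyl group on N2, the nitrogen with the negative formal charge, and a methyl group on N5, the nitrogen with the positive one. C6 is a methylene end, doubly bonded to N5. In the alkene, C9 bears a cyclopropyl group and one hydrogen, and C3 is a methylene end.

As drawn, from left to right, this step is a 1,3-dipolar cycloaddition of an azomethine imine to an alkene.

Which atoms join? C6-C9 forms between the methylene end of the azomethine imine and the alkene carbon that bears the cyclopropyl group. N2-C3 forms between the nitrogen that bears the acetyl group and the methylene end of the alkene.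

What becomes of the double bonds? N5-C6 drops to a single bond, and C9-C3 drops to a single bond. N2 and N5 are both neutral in the product.

What does the product hold? Its five-membered ring runs N2, N5, C6, C9, C3. C9 is a stereocentre there, bonded to C6, C3, a hydrogen and the cyclopropyl group.

Every structure stays as optimised in the gas phase; a solvent model changes the energy alone; one level serves throughout, B3LYP-D3(BJ)/def2-SVP, and the energies are electronic; as its zero a barrier has the separated molecules. For this step a barrier of 9.1 kcal/mol in a conductor-like polarizable continuum model of acetonitrile stands beside one of 8.7 kcal/mol in the SMD (solvation model based on density) continuum model of acetonitrile, a shift of -0.4 kcal/mol with the change of model. Across the 247 steps counted in this class, the median of the shifts is -0.7 kcal/mol, and -1.2 kcal/mol to -0.4 kcal/mol is the span of eight in ten; this step, itself counted, lies at the upper edge of that span. As for a further step of this class, the barrier in the SMD model of acetonitrile is estimated as the one in the conductor-like model of acetonitrile less 0.7 kcal/mol, in most cases within 0.5 kcal/mol, the span's greatest distance from the median; no error of a continuum model is in that margin, only the spread of the shift; more than half of the median shift is margin here (0.5 kcal/mol of 0.7 kcal/mol): the direction carries to a further step, the size much less so. With this step's own numbers the rule reads 9.1 kcal/mol less 0.7 kcal/mol, or 8.4 kcal/mol; the calculation in the SMD model of acetonitrile gives 8.7 kcal/mol; the gap, 0.3 kcal/mol, lies inside the margin; had nothing been taken off, 0.4 kcal/mol would lie between the two.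

How often such an estimate holds was counted on some computed cases of the class; for further cases it may hold less often.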